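In `CC/C=[C:6](/[NH+:2]1CCCC1)[O-:5].[OH2:1]>>CC/C=[C:6](/[N:2]1CCCC1)[OH:5].[OH2:1]` you have to make H2-O1 and O5-H1, and you have to break H2-N2 and O1-H1. As drawn, from left to right, this step is a proton transfer step of an addition of a nitrogen nucleophile to a heterocumulene (the proton moves in the zwitterion over one relay molecule). Partner A is `CC/C=[C:6](\[O-:5])[NH+:2]1CCCC1`, which bears N2, O5, C6 and H2, and partner B is `[OH2:1]`, which bears O1 and H1.

Now read the drawing. Partner A holds a saturated five-membered ring with one nitrogen atom. That nitrogen is N2: it carries H2 and a formal positive charge. N2 is bonded to C6, which also carries O5 with a formal negative charge, and C6 is double-bonded to a carbon bearing an ethyl group. Partner B brings O1 with H1 and a second hydrogen. In the product, the former H2 sits on O1, the former H1 sits on O5, and neither N2 nor O5 carries a formal charge. So what does partner B do? It takes one proton and gives up another. That leaves you with some open questions. How far has each of the four bonds come at the saddle point? Does O1 give up H1 while H2 stays on N2, or is it the reverse? And which partner gives electrons to the other?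

Start with the geometry. The optimised saddle point has 1.43 Å for H2-O1 and 1.08 Å for O5-H1 and 1.14 Å for H2-N2 and 1.40 Å for O1-H1 at the transition state. To read those lengths you need the reactant end of the path, which has H2-N2 at 1.04 Å at the reactant end of the path and O1-H1 at 1.00 Å.

For progress you need a measure. The bond orders are of Wiberg's kind, in the IAO basis and the charges are IAO charges, at B3LYP-D3(BJ)/ma-def2-SVP (with p functions on hydrogen). Take the proton H1 now. O1-H1 has covered 65% of the way to its product bond order at the transition state, and O5-H1 has covered 68% of the way to its product bond order. Then take the proton H2. H2-N2 has covered 28% of the way to its product bond order, and H2-O1 has covered 30% of the way to its product bond order. What about the sequence? Along the path H2-N2 lags behind O1-H1, and along the path O5-H1 changes before H2-O1. Where does that put the transition state? On average the four forming and breaking bonds stand at 48% of their change in bond order at the transition state, and the saddle point is central. The path runs in one stage.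

Which partner gives electrons? Partner A has given up 0.21 e of charge at the transition state, and partner B has taken up 0.21 e of charge at the transition state. You can follow this on the oxygen of partner B, with -0.77 e on O1 at the reactant end of the path and -0.88 e on O1 at the transition state. What do the frontier orbitals say? The gap from the HOMO of partner B to the LUMO of partner A at B3LYP-D3(BJ)/ma-def2-SVP (with p functions on hydrogen), 8.9 eV, is larger than the gap from the HOMO of partner A to the LUMO of partner B at B3LYP-D3(BJ)/ma-def2-SVP (with p functions on hydrogen), 6.3 eV.

Now the energies. How high is the pass? The setting, unless another is named: free energy (harmonic, 1 M), ωB97M-V/def2-TZVP//B3LYP-D3(BJ)/ma-def2-SVP (with p functions on hydrogen), a conductor-like polarizable continuum model of water, with a barrier measured from the separated molecules; the geometries were optimised in that medium too. The calculation gives an 11.0 kcal/mol barrier above the separated molecules, in free energy (harmonic, 1 M) at ωB97M-V/def2-TZVP//B3LYP-D3(BJ)/ma-def2-SVP (with p functions on hydrogen) in a conductor-like polarizable continuum model of water. And where does the step land? For the whole step you have a reaction energy of -4.8 kcal/mol between the separate, relaxed molecules of the two sides, in free energy (harmonic, 1 M) at ωB97M-V/def2-TZVP//B3LYP-D3(BJ)/ma-def2-SVP (with p functions on hydrogen) in a conductor-like polarizable continuum model of water.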